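Start with what is drawn: `C[N-:9][N+:8]#[C:3]C(F)(F)F.C/[CH:4]=[CH:5]\OC(F)(F)F>>C[N:9]1[N:8]=[C:3](C(F)(F)F)[C@@H:5](OC(F)(F)F)[C@H:4]1C`. C3 carries a trifluoromethyl group and N9 a methyl group, with N8 between them. On the other partner, C5 carries a trifluoromethoxy group through its oxygen and C4 carries a methyl group. The bonds that must form are C3-C5 and N9-C4, and they close a five-membered ring. The step drawn here, read from left to right, is a 1,3-dipolar cycloaddition of a nitrile imine to an alkene.

What can be argued before any number is known? The forecaster reasoned that the trifluoromethyl group would make C3 strongly electrophilic. From the structures one would expect the oxygen to make C4 the electron-rich end of the alkene. C3 should then seek C4. The forecaster inferred that the drawn pairing would be somewhat mismatched. That mismatch should add to the barrier, and the trifluoromethoxy group beside the carbon bearing the trifluoromethyl group should add to it too. It reasoned that the reactivity of the dipole would still hold the climb down. The forecaster expected a downhill step, since a pi bond of the dipole and the alkene pi bond would be traded for two sigma bonds in a five-membered ring.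

Which number answers all this, and on what terms? Energies are given in electronic energy at ωB97M-V/def2-TZVP//B3LYP-D3(BJ)/def2-SVP in the gas phase and a barrier is counted from the separated molecules, unless something else is named. The calculation gives the step a barrier of 9.7 kcal/mol in electronic energy above the separated molecules at ωB97M-V/def2-TZVP//B3LYP-D3(BJ)/def2-SVP in the gas phase. As for the height of the climb, the blind forecast of 13.0 kcal/mol for the barrier in electronic energy above the separated molecules at ωB97M-V/def2-TZVP//B3LYP-D3(BJ)/def2-SVP in the gas phase came out 3.3 kcal/mol too high.

Is that the only number worth asking for? Zero-point energy is the next thing to include, and it brings a barrier of 10.2 kcal/mol in electronic energy with zero-point energy above the separated molecules at ωB97M-V/def2-TZVP//B3LYP-D3(BJ)/def2-SVP in the gas phase. Enthalpy comes next, with a barrier of 9.9 kcal/mol in enthalpy above the separated molecules at ωB97M-V/def2-TZVP//B3LYP-D3(BJ)/def2-SVP in the gas phase.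

Which quantity speaks to a rate? The free energy of activation is the difference in free energy between the saddle point and the separated molecules at a given temperature and standard state. The same saddle point now stands at a barrier of 24.2 kcal/mol in free energy (harmonic, 1 atm) above the separated molecules at ωB97M-V/def2-TZVP//B3LYP-D3(BJ)/def2-SVP in the gas phase. Two choices remain inside that quantity, the low modes and the standard state. A different treatment of the low modes yields a barrier of 24.7 kcal/mol in free energy (low modes after Grimme, 1 atm) above the separated molecules at ωB97M-V/def2-TZVP//B3LYP-D3(BJ)/def2-SVP in the gas phase. A different standard state yields a barrier of 22.3 kcal/mol in free energy (harmonic, 1 M) above the separated molecules at ωB97M-V/def2-TZVP//B3LYP-D3(BJ)/def2-SVP in the gas phase.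

How much hangs on the electronic method? Keeping the structures of the saddle point and of the minima on both sides as B3LYP-D3(BJ)/def2-SVP gave them, the barrier in electronic energy above the separated molecules in the gas phase is 4.5 kcal/mol at B3LYP-D3(BJ)/def2-SVP, 8.9 kcal/mol at B3LYP-D3(BJ)/def2-TZVP, 11.8 kcal/mol at M06-2X/def2-TZVP, 8.5 kcal/mol at PBE0-D3(BJ)/def2-TZVP and 9.7 kcal/mol at ωB97M-V/def2-TZVP.

What happens once a continuum surrounds the molecules? At B3LYP-D3(BJ)/def2-SVP, in electronic energy, the SMD (solvation model based on density) continuum model of acetonitrile in place of the gas phase raises the barrier, counted from the separated molecules, by 1.2 kcal/mol.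

Where does the step lead? The path shows a reaction energy of -68.5 kcal/mol in electronic energy between the minima at the two ends of the path at ωB97M-V/def2-TZVP//B3LYP-D3(BJ)/def2-SVP in the gas phase. The two sides show a reaction energy of -72.8 kcal/mol in electronic energy between the separate, relaxed molecules of the two sides at ωB97M-V/def2-TZVP//B3LYP-D3(BJ)/def2-SVP in the gas phase. The blind forecast of -47.0 kcal/mol for the reaction energy in electronic energy between the separate, relaxed molecules of the two sides at ωB97M-V/def2-TZVP//B3LYP-D3(BJ)/def2-SVP in the gas phase came out 25.8 kcal/mol too high.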